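`C/[N:4]=[C:6](\c1ccccc1Cl)[O:1][C:9](C)=O`

Start with what sits on the reacting atoms as drawn: a methyl group on N4, a chlorophenyl ring on C6, and an acetyl group on O1, with C9 as its carbonyl carbon. The whole step as drawn is `C/[N:4]=[C:6](\c1ccccc1Cl)[O:1][C:9](C)=O>>C[N:4]([C:6](c1ccccc1Cl)=[O:1])[C:9](C)=O`. The step drawn here, read from left to right, is a Mumm rearrangement.

On the left stands `C/[N:4]=[C:6](/[O:1][C:9](C)=O)c1ccccc1Cl`. In this molecule C6 has three partners: a ring carbon, O1 by a single bond and N4 by a double bond. The chlorine sits on the ring carbon next to the one bonded to C6. O1 links C6 to C9, and C9 also carries a methyl group and a doubly bonded oxygen. On the right stands `C[C:9](=O)[N:4](C)[C:6](=[O:1])c1ccccc1Cl`. Its N4 has three single bonds, to a methyl carbon, to C6 and to C9, and each of the two carbons C6 and C9 carries a doubly bonded oxygen, which at C6 is O1. Neither side carries a formal charge. The new bond is N4-C9, and O1-C9 is lost as C9 passes from O1 to N4. The C6-O1 bond rises to a double bond, and the C6-N4 bond drops to a single bond.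

A reaction energy is the difference between the reactant and the product, each at its lowest located minimum; electronic energies in the gas phase are used throughout; both levels are run on one set of geometries, from B3LYP-D3(BJ)/def2-SVP. The reaction energy of this step is -18.6 kcal/mol at B3LYP-D3(BJ)/def2-SVP, -15.8 kcal/mol at ωB97M-V/def2-TZVP; that is a shift of +2.8 kcal/mol. For this class (147 counted steps), the shift has a median of +2.3 kcal/mol, eight of ten from +1.5 kcal/mol to +3.1 kcal/mol; among those counted, this step lies inside that span. With a further step of this class in hand, the estimate of the reaction energy at ωB97M-V/def2-TZVP is the value at B3LYP-D3(BJ)/def2-SVP plus 2.3 kcal/mol, give or take 0.8 kcal/mol, that span's farthest reach from its median; what the margin covers is the shift's spread among the counted steps, not the error of either level. For this step the rule yields -18.6 kcal/mol plus 2.3 kcal/mol, that is -16.3 kcal/mol; the value computed at ωB97M-V/def2-TZVP is -15.8 kcal/mol, 0.5 kcal/mol away, inside the margin.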